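`COC(=O)C[S:2][O:8][CH2:9][C:4]#[C:5]C(F)(F)F`

Take the ring of five reacting atoms at the saddle point, S2, O8, C9, C4 and C5, and keep your eye on those atoms as you read the reaction as drawn: `COC(=O)C[S:2][O:8][CH2:9][C:4]#[C:5]C(F)(F)F>>COC(=O)C[S@@:2](=[O:8])[C:5](C(F)(F)F)=[C:4]=[CH2:9]`. The step drawn here, read from left to right, is a [2,3]-sigmatropic rearrangement of a propargylic sulfenate to an allenyl sulfoxide.

What does the reactant hold? Start at the sulfur, S2. It has two single bonds, one to O8 and one to a methylene carbon, and that methylene carries the methyl ester group. O8 has a second single bond, to C9, which is a methylene carbon with two hydrogens. C9 is bonded to C4, and C4 is joined by a triple bond to C5. C4 carries no hydrogen, and C5 bears the trifluoromethyl group. S2 and C5 are not bonded in the reactant: O8, C9 and C4 lie between them along the chain.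

Which bonds change? C5-S2 forms, and C9-O8 breaks. O8 now has its bond to sulfur alone, and O8-S2 rises to a double bond. C4-C9 rises to a double bond as well. C5-C4, a triple bond on the left of the arrow, is a double bond on the right. The ester arm on S2 and the trifluoromethyl group on C5 keep their bonds on both sides of the arrow.

And what is new in the product? You now have an allene, C9, C4 and C5 in a row, with C9 as its terminal methylene. At its other end, C5 bears the trifluoromethyl group and the sulfur. S2 is a sulfoxide sulfur, drawn with a defined configuration.

Counted from the reactant at its lowest located minimum; in this class one molecule passes through the saddle point; all at B3LYP-D3(BJ)/def2-SVP in the gas phase, the geometries and harmonic frequencies too.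

Added here is the change in zero-point energy, the energy that a molecule's vibrations keep even at absolute zero.

In electronic energy 16.8 kcal/mol, with zero-point energy 15.6 kcal/mol: this reaction's correction comes to -1.2 kcal/mol.

Over 66 counted reactions of the class: a median of -1.5 kcal/mol, -1.8 kcal/mol to -1.3 kcal/mol for four in five.

Among these reactions a correction of -1.5 kcal/mol brought the electronic barrier to the one with zero-point energy, within a margin of 0.3 kcal/mol, in at least four cases in five.

Here: 15.3 kcal/mol with the median correction, 15.6 kcal/mol by the calculation: 0.3 kcal/mol apart, inside the margin.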